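Which bonds have to be made in `Cl[C:4]#[N+:5][N-:3]c1ccccc1.c1coc([C:7]#[N:1])n1>>Cl[c:4]1[n:5][n:3](-c2ccccc2)[c:7](-c2ncco2)[n:1]1`? Two: C4-N1 and N3-C7. As drawn, from left to right, this step is a 1,3-dipolar cycloaddition of a nitrile imine to a nitrile.

Take the left side molecule by molecule. The first partner holds a chain of three atoms, C4, N5 and N3, with chlorine on C4 and a phenyl ring on N3. C4 and N5 are joined by a triple bond, N5 and N3 by a single bond, and N5 carries a formal positive charge, N3 a formal negative charge. What about the second partner? It is an oxazole, a five-membered ring of one oxygen, one nitrogen and three carbons, and its cyano group stands on the ring carbon between the oxygen and the ring nitrogen. C7 is the carbon of that cyano group and N1 its nitrogen, joined to C7 by a triple bond.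

Where do the new bonds land? C4-N1 forms between the chlorine-bearing carbon and the cyano nitrogen. N3-C7 forms between the phenyl-bearing nitrogen and the cyano carbon. What is gone on the product side? The triple bond between C4 and N5, the triple bond between C7 and N1, and the formal charges on N5 and N3. The product is a neutral triazole, a five-membered ring of C4, N5, N3, C7 and N1, with three nitrogens and two carbons. In it, C4 bears the chlorine, N3 the phenyl ring and C7 the oxazole ring; N5 and N1 carry no substituent.

By reaction energy is meant the difference between the separate, relaxed molecules of the two sides; the two levels differ in how the energy is computed, not in the structures: the geometries are those of B3LYP-D3(BJ)/def2-SVP; the energies are electronic, in the gas phase. The reaction energy of this step is -87.5 kcal/mol at M06-2X/def2-TZVP, -91.2 kcal/mol at ωB97M-V/def2-TZVP: the reaction energy shifts by -3.7 kcal/mol. In this class, with 63 steps counted, the same change of level shifts the reaction energy by -2.6 kcal/mol in the median, by -3.4 kcal/mol to -1.9 kcal/mol in eight of ten; this step, one of those counted, lies under that span. For a further step of this class, its reaction energy at M06-2X/def2-TZVP less 2.6 kcal/mol stands for the one at ωB97M-V/def2-TZVP, allowing 0.8 kcal/mol, as far as that span reaches from the median; such a margin covers the move from one level to the other and says nothing of the error left at the second. Applied to this step, the rule turns -87.5 kcal/mol into -90.1 kcal/mol (less 2.6 kcal/mol); the calculation at ωB97M-V/def2-TZVP has -91.2 kcal/mol, a gap of 1.1 kcal/mol, outside the margin.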